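Two bonds to make in `CO[c:10]1[n:3][n:11][cH:9][n:7][n:8]1.CC(=O)O[CH:5]=[C:1](C)C>>CO[C@:10]12[N:3]=[N:11][C@H:9]([N:7]=[N:8]1)[C@@H:5](OC(C)=O)[C:1]2(C)C`: C10-C1 and C9-C5, and as drawn no bond breaks. The rest of the work is changes of bond order. Note to self, read the left side slowly. The six-membered ring holds four nitrogens and two carbons, with the methoxy group on C10 and a hydrogen on C9. The alkene has the acetoxy oxygen and a hydrogen on C5, and two methyl groups on C1. The pairing is therefore fixed by the labels: the methoxy carbon C10 meets the dimethyl carbon C1, and the ring carbon C9 meets C5. Every heavy atom of both molecules stays in the product.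

As drawn, from left to right, this step is a Diels-Alder reaction of an azine with an alkene or allene.

In the product, C10 and C9 are joined by three bridges of two atoms each: N3-N11, N8-N7 and C1-C5. C1-C5 drops to a single bond. N3-N11 and N8-N7 each rise to a double bond. C10-N3, C10-N8, N7-C9 and N11-C9 each drop to a single bond.

The saddle point and the minima on both sides were optimised at B3LYP-D3(BJ)/def2-SVP, and every other level here is a single point on those structures. How high is the barrier at that level? What do the other levels give on the same structures, and how far does each barrier stand from the starting value?

The setting, unless another is named: electronic energy, B3LYP-D3(BJ)/def2-SVP, the gas phase, with a barrier measured from the separated molecules. The starting point is a barrier that comes to 14.1 kcal/mol in electronic energy above the separated molecules at B3LYP-D3(BJ)/def2-SVP in the gas phase. For the two sides of the step, the calculation has a -14.7 kcal/mol reaction energy in electronic energy between the separate, relaxed molecules of the two sides at B3LYP-D3(BJ)/def2-SVP in the gas phase.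

Now the single points, one functional at a time, with the basis sets of each in turn. The opening single point returns a barrier that comes to 13.1 kcal/mol in electronic energy above the separated molecules at M06-2X/6-31G(d)//B3LYP-D3(BJ)/def2-SVP in the gas phase. Its two sides are separated by a -22.7 kcal/mol reaction energy in electronic energy between the separate, relaxed molecules of the two sides at M06-2X/6-31G(d)//B3LYP-D3(BJ)/def2-SVP in the gas phase. As for the shift, in electronic energy in the gas phase, the change from B3LYP-D3(BJ)/def2-SVP to M06-2X/6-31G(d)//B3LYP-D3(BJ)/def2-SVP moves the barrier, counted from the separated molecules, by 1.0 kcal/mol: the two values count as about the same.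

Same functional, other basis set: here the structures yield a barrier that comes to 18.1 kcal/mol in electronic energy above the separated molecules at M06-2X/def2-TZVP//B3LYP-D3(BJ)/def2-SVP in the gas phase. The reaction comes with a -16.4 kcal/mol reaction energy in electronic energy between the separate, relaxed molecules of the two sides at M06-2X/def2-TZVP//B3LYP-D3(BJ)/def2-SVP in the gas phase. On the barrier, in electronic energy in the gas phase, the change from B3LYP-D3(BJ)/def2-SVP to M06-2X/def2-TZVP//B3LYP-D3(BJ)/def2-SVP raises the barrier, counted from the separated molecules, by 4.0 kcal/mol.

The next functional also comes with two basis sets. The opening one gives a barrier that comes to 17.8 kcal/mol in electronic energy above the separated molecules at ωB97X-D/6-311+G(d,p)//B3LYP-D3(BJ)/def2-SVP in the gas phase. Its reaction side stands at a -18.8 kcal/mol reaction energy in electronic energy between the separate, relaxed molecules of the two sides at ωB97X-D/6-311+G(d,p)//B3LYP-D3(BJ)/def2-SVP in the gas phase. For the shift, in electronic energy in the gas phase, the change from B3LYP-D3(BJ)/def2-SVP to ωB97X-D/6-311+G(d,p)//B3LYP-D3(BJ)/def2-SVP raises the barrier, counted from the separated molecules, by 3.7 kcal/mol.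

The second basis set brings a barrier that comes to 21.6 kcal/mol in electronic energy above the separated molecules at ωB97X-D/def2-TZVP//B3LYP-D3(BJ)/def2-SVP in the gas phase. With it goes a -14.3 kcal/mol reaction energy in electronic energy between the separate, relaxed molecules of the two sides at ωB97X-D/def2-TZVP//B3LYP-D3(BJ)/def2-SVP in the gas phase. Once again the shift: in electronic energy in the gas phase, the change from B3LYP-D3(BJ)/def2-SVP to ωB97X-D/def2-TZVP//B3LYP-D3(BJ)/def2-SVP raises the barrier, counted from the separated molecules, by 7.5 kcal/mol.

One functional remains, and its single point gives a barrier that comes to 15.3 kcal/mol in electronic energy above the separated molecules at PBE0-D3(BJ)/def2-TZVP//B3LYP-D3(BJ)/def2-SVP in the gas phase. For the reaction it has a -17.9 kcal/mol reaction energy in electronic energy between the separate, relaxed molecules of the two sides at PBE0-D3(BJ)/def2-TZVP//B3LYP-D3(BJ)/def2-SVP in the gas phase. That leaves its shift, where in electronic energy in the gas phase, the change from B3LYP-D3(BJ)/def2-SVP to PBE0-D3(BJ)/def2-TZVP//B3LYP-D3(BJ)/def2-SVP raises the barrier, counted from the separated molecules, by 1.2 kcal/mol.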